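What has to be made and broken in `c1ccc(C[C@H:7]([CH:6]=[CH2:5])[O:4][C:3]#[N:2])cc1>>c1ccc(C/[CH:7]=[CH:6]\[CH2:5][N:2]=[C:3]=[O:4])cc1`, and how high is the barrier of this step?

The bond N2-C5 has to be made, and the bond O4-C7 has to be broken. As drawn, from left to right, this step is a [3,3]-sigmatropic rearrangement of an allylic cyanate or thiocyanate to an isocyanate or isothiocyanate.

Let us start with the reactant, `[CH2:5]=[CH:6][C@@H:7](Cc1ccccc1)[O:4][C:3]#[N:2]`. It is a cyanate: O4 joins C7 to C3, and C3 carries N2 through a triple bond. C7 is a stereocentre. Besides O4, it bears one hydrogen, a benzyl group and a vinyl group. In that vinyl group, C6 is joined by a double bond to C5, a terminal methylene carbon. At the saddle point, the reacting atoms N2, C3, O4, C7, C6 and C5 form a ring of six atoms.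

The product, `[O:4]=[C:3]=[N:2][CH2:5]/[CH:6]=[CH:7]\Cc1ccccc1`, is an isocyanate. N2-C3 drops to a double bond, and C3-O4 rises to a double bond. C7-C6 rises to a double bond, and C6-C5 drops to a single bond. C5 now bears the nitrogen, while C7 is an alkene carbon bearing the benzyl group, and the new alkene is drawn cis.

Both barriers are electronic energies in the gas phase, counted from the reactant at its lowest located minimum, on geometries from B3LYP-D3(BJ)/def2-SVP. The barrier of this step: 15.2 kcal/mol at B3LYP-D3(BJ)/def2-SVP; 12.8 kcal/mol at B3LYP-D3(BJ)/def2-TZVP; the move, -2.4 kcal/mol. The 171 steps of its class computed alike show -2.1 kcal/mol in the median for that change, eight of ten between -2.6 kcal/mol and +0.4 kcal/mol: this step lies inside that span. A median move of -2.1 kcal/mol is less than the scatter around it: the allowance counts for more than the median; for a next step computed alike expect the barrier at B3LYP-D3(BJ)/def2-TZVP within 2.5 kcal/mol of its barrier at B3LYP-D3(BJ)/def2-SVP plus the class's median: the sum lay that near in eight of ten or more of the steps counted. Two distances for this step: 2.4 kcal/mol between its barriers at B3LYP-D3(BJ)/def2-SVP and at B3LYP-D3(BJ)/def2-TZVP as they stand, 0.3 kcal/mol once the median is added (13.1 kcal/mol): the latter is within the allowance. This step belongs to the 171 steps counted.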